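Let us put the molecule on the board and look at its two ends, because that is where the action is: `CO[C:1](/[CH:3]=[CH:9]\[CH3:4])=[CH:8]\OC>>CO/[C:1](=[CH:3]/[CH:9]=[CH2:4])[CH2:8]OC`.

We read a chain of five carbons. At one end sits C4, a methyl carbon that carries H4. At the other end sits C8, which has one hydrogen and a methoxy group, and its neighbour C1 carries a second methoxy group and no hydrogen. Between C1 and C4 stand C3 and C9, each with one hydrogen.

Now we compare the two sides of the arrow. H4 has left C4 and stands on C8. So H4-C4 breaks and H4-C8 forms. In the same step the drawing rearranges the double bonds: C1-C8 drops to a single bond, C3-C1 rises to a double bond, C9-C3 drops to a single bond and C4-C9 rises to a double bond. C4 becomes a methylene end, and C8 now carries two hydrogens beside its methoxy group.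

The step drawn here, read from left to right, is a [1,5]-sigmatropic hydrogen shift.

We have three questions for the board. How high is the saddle point that joins these two structures? How far does that number differ from one level of theory to another? And how do the two minima stand against each other?

The saddle point and the minima on both sides were optimised at B3LYP-D3(BJ)/def2-SVP, and the other levels are single points on those geometries. One convention before any number: energies are given in electronic energy at B3LYP-D3(BJ)/def2-SVP in the gas phase and a barrier is counted from the reactant at its lowest located minimum, unless something else is named.

For the geometry's own level, the calculation gives a 34.3 kcal/mol barrier above the reactant at its lowest located minimum, in electronic energy at B3LYP-D3(BJ)/def2-SVP in the gas phase. The first of the single points brings a 36.1 kcal/mol barrier above the reactant at its lowest located minimum, in electronic energy at B3LYP/def2-SVP//B3LYP-D3(BJ)/def2-SVP in the gas phase. We stay with the same basis set for the next one, which yields a 32.8 kcal/mol barrier above the reactant at its lowest located minimum, in electronic energy at PBE0-D3(BJ)/def2-SVP//B3LYP-D3(BJ)/def2-SVP in the gas phase. Then we write down a 37.1 kcal/mol barrier above the reactant at its lowest located minimum, in electronic energy at M06-2X/def2-TZVP//B3LYP-D3(BJ)/def2-SVP in the gas phase. Closing the row, we have a 37.1 kcal/mol barrier above the reactant at its lowest located minimum, in electronic energy at ωB97M-V/def2-TZVP//B3LYP-D3(BJ)/def2-SVP in the gas phase.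

Now the two minima, in the same order. We start with a reaction energy that comes to -1.4 kcal/mol between the reactant and the product, each at its lowest located minimum, in electronic energy at B3LYP-D3(BJ)/def2-SVP in the gas phase. Beside it goes a reaction energy that comes to -0.6 kcal/mol between the reactant and the product, each at its lowest located minimum, in electronic energy at B3LYP/def2-SVP//B3LYP-D3(BJ)/def2-SVP in the gas phase. The next entry is a reaction energy that comes to -1.2 kcal/mol between the reactant and the product, each at its lowest located minimum, in electronic energy at PBE0-D3(BJ)/def2-SVP//B3LYP-D3(BJ)/def2-SVP in the gas phase. After that we note a reaction energy that comes to -3.0 kcal/mol between the reactant and the product, each at its lowest located minimum, in electronic energy at M06-2X/def2-TZVP//B3LYP-D3(BJ)/def2-SVP in the gas phase. The row ends with a reaction energy that comes to -2.9 kcal/mol between the reactant and the product, each at its lowest located minimum, in electronic energy at ωB97M-V/def2-TZVP//B3LYP-D3(BJ)/def2-SVP in the gas phase.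

Back to the saddle point, and to the second question. We measure each barrier against the geometry's own level and keep the order of the levels as before. To begin, in electronic energy in the gas phase, the change from B3LYP-D3(BJ)/def2-SVP to B3LYP/def2-SVP//B3LYP-D3(BJ)/def2-SVP raises the barrier, counted from the reactant at its lowest located minimum, by 1.8 kcal/mol. Next on the board, in electronic energy in the gas phase, the change from B3LYP-D3(BJ)/def2-SVP to PBE0-D3(BJ)/def2-SVP//B3LYP-D3(BJ)/def2-SVP lowers the barrier, counted from the reactant at its lowest located minimum, by 1.5 kcal/mol. Turning to the third single point, in electronic energy in the gas phase, the change from B3LYP-D3(BJ)/def2-SVP to M06-2X/def2-TZVP//B3LYP-D3(BJ)/def2-SVP raises the barrier, counted from the reactant at its lowest located minimum, by 2.8 kcal/mol. And for the remaining one, in electronic energy in the gas phase, the change from B3LYP-D3(BJ)/def2-SVP to ωB97M-V/def2-TZVP//B3LYP-D3(BJ)/def2-SVP raises the barrier, counted from the reactant at its lowest located minimum, by 2.8 kcal/mol.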